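Bonds to make and break, read off the labels in `CO[B:2](OC)[CH2:9]/[CH:4]=[CH:5]/Cl.c1coc([CH:1]=[O:3])n1>>CO[B:2](OC)[O:3][C@@H:1](c1ncco1)[C@H:5](Cl)[CH:4]=[CH2:9]`. The step drawn here, read from left to right, is an allylboration of an aldehyde. The boron partner is a boronic ester: B2 carries two methoxy groups and C9, a methylene carbon. C9 is joined to C4, C4 is double-bonded to C5, and C5 carries a hydrogen and a chlorine; the chlorine and C9 stand trans across C5-C4. The other partner is the aldehyde: C1 carries a hydrogen, the double-bonded O3 and an oxazole ring, attached through the ring carbon between the ring oxygen and the ring nitrogen.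

Now the changes. Two bonds form: C5-C1, carbon to carbon, and B2-O3, boron to the carbonyl oxygen. One bond breaks: C9-B2, so boron leaves the carbon chain. Three other bonds change order: C4-C9 rises to a double bond, C5-C4 drops to a single bond, and O3-C1 drops to a single bond. The oxazole ring and both methoxy groups hold no changing bond. At the saddle point the reacting atoms B2, O3, C1, C5, C4 and C9 form a ring of six atoms, a boat.

New in the product: C1 now bears O3, C5, a hydrogen and the oxazole ring, and C5 bears the chlorine, a hydrogen, C1 and C4. C4 and C9 make a terminal vinyl group, with C9 as its methylene end. B2 now bears three oxygens, O3 and the two methoxy oxygens. C1 and C5 are drawn as stereocentres, each with a defined configuration.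

Counted from the separated molecules: electronic energies, gas phase, geometries from B3LYP-D3(BJ)/def2-SVP throughout. +7.3 kcal/mol: by so much this step's barrier moves from B3LYP-D3(BJ)/def2-SVP, 9.2 kcal/mol, to B3LYP-D3(BJ)/def2-TZVP, 16.5 kcal/mol. For that change the class's median is +6.8 kcal/mol over 70 steps computed alike; eight of ten lie between +5.6 kcal/mol and +8.1 kcal/mol; this step lies inside that span. What to allow for on a next step of this class computed alike: 1.3 kcal/mol around the barrier at B3LYP-D3(BJ)/def2-SVP with the class's median added, as in eight of ten or more of these steps. On this step itself 9.2 kcal/mol with the median added gives 16.0 kcal/mol, 0.5 kcal/mol from the 16.5 kcal/mol at B3LYP-D3(BJ)/def2-TZVP: within that allowance; taken as it is, the barrier at B3LYP-D3(BJ)/def2-SVP misses that at B3LYP-D3(BJ)/def2-TZVP by 7.3 kcal/mol; this step is one of the 70 steps counted.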